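Which bonds are made and broken in `CCOC(=O)[C:9]1([S@@:3](C)=[O:6])CC[CH2:7]1>>CCOC(=O)[C:9]1=[CH:7]CC1.C[S:3][OH:6]`, and what sits at the reacting atoms? As drawn, from left to right, this step is a sulfoxide syn elimination. One bond forms, H7-O6, and two break, H7-C7 and C9-S3; C7-C9 rises to a double bond, and S3-O6 drops to a single bond. The reactant `CCOC(=O)[C:9]1([S@@:3](C)=[O:6])CC[CH2:7]1` is the ethyl ester of a cyclobutane carboxylic acid. C9 is a ring carbon that carries the ester group and S3, and its ring neighbours are C7 and a methylene carbon. S3 is the sulfur of a methyl sulfoxide: it bears a methyl group and O6, drawn double-bonded to it. C7 is a ring methylene carbon, and H7 is one of its two hydrogens. H7 passes from C7 to O6, and S3 leaves C9 with O6 still attached. The cyclobutene `CCOC(=O)[C:9]1=[CH:7]CC1` has its double bond between C7 and C9; C9 bears the ester group, and C7 bears the one hydrogen left to it. The second product `C[S:3][OH:6]` is a sulfenic acid, in which S3 carries the methyl group and O6, and O6 carries the former H7. Every barrier here is an electronic energy at B3LYP-D3(BJ)/def2-SVP; the zero of every barrier is the reactant at its lowest located minimum; every structure stays as optimised in the gas phase; a solvent model changes the energy alone. This step's barrier stands at 25.0 kcal/mol in the gas phase and at 25.9 kcal/mol in a conductor-like polarizable continuum model of toluene, a shift of +0.9 kcal/mol with the change of medium. Taking the 127 counted steps of the class together, the median of the shifts is +1.1 kcal/mol, and +0.4 kcal/mol to +1.6 kcal/mol is the span of eight in ten; this step is not one of the counted; it lies within that span. When a further step of the class is taken up, the barrier in the conductor-like model of toluene is estimated as the one in the gas phase plus 1.1 kcal/mol, the margin being 0.7 kcal/mol, the farthest that the span runs from its median; the margin is on the shift alone, not on how true the continuum model is; with 0.7 kcal/mol of margin on 1.1 kcal/mol, eight cases of ten share the sign of the shift, while its size runs from +0.4 kcal/mol to +1.6 kcal/mol: which way is settled, how far is not. On the present step 25.0 kcal/mol plus 1.1 kcal/mol comes out at 26.1 kcal/mol; the calculation in the conductor-like model of toluene gives 25.9 kcal/mol; the gap, 0.2 kcal/mol, lies inside the margin; with nothing added the gap would be 0.9 kcal/mol. This step's gas-phase barrier is better taken from ωB97M-V/def2-TZVP, which on the same geometries gives 39.0 kcal/mol.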